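`FC(F)(F)[C:4]([CH:6]=[CH2:9])=[CH2:3].Fc1cc(F)cc(C[CH:8]=[O:2])c1`

Notes for later, so I can rebuild this from the drawing. Start with what sits where. On one side is a four-carbon chain: C3 is a methylene end bonded to C4, C4 carries the trifluoromethyl group, C6 links C4 to C9, and C9 is the other methylene end. On the other side is an aldehyde: C8 carries one hydrogen and a methylene that leads to a difluorophenyl ring, and O2 is the carbonyl oxygen.

The step as drawn: `FC(F)(F)[C:4]([CH:6]=[CH2:9])=[CH2:3].Fc1cc(F)cc(C[CH:8]=[O:2])c1>>Fc1cc(F)cc(C[C@@H:8]2[CH2:3][C:4](C(F)(F)F)=[CH:6][CH2:9][O:2]2)c1`.

As drawn, from left to right, this step is a hetero-Diels-Alder reaction of a diene with a heterodienophile.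

Two bonds form, C3-C8 and C9-O2. C4-C6 rises to a double bond, while C3-C4, C6-C9 and C8-O2 each drop to a single bond. The reacting atoms form a ring of six atoms at the transition state, which is exo.

What would one guess from the structures alone? The forecaster reasoned that the trifluoromethyl group on C4 should deactivate the diene. It reasoned that the aldehyde should be only a modestly reactive partner without a Lewis acid. The forecaster expected the carbon-oxygen bond to trail the carbon-carbon bond at an extra cost in distortion. The forecaster mistakenly argued that the internal trifluoromethyl group should make the s-cis form slightly less comfortable, when a bulky group in that position mainly crowds the s-trans form. The forecaster concluded that these costs should push the barrier up. For the overall energy, the forecaster reasoned that trading two pi bonds for two sigma bonds should release energy. It argued that giving up carbonyl pi bonding should cost more than giving up an alkene pi bond. The forecaster concluded that the release should stay moderate.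

One convention for these notes: unless the sentence names something else, read every energy as electronic energy at ωB97M-V/def2-TZVP on geometries from B3LYP-D3(BJ)/def2-SVP in the gas phase and every barrier as measured from the separated molecules. The calculation finds a 23.6 kcal/mol barrier in electronic energy above the separated molecules at ωB97M-V/def2-TZVP//B3LYP-D3(BJ)/def2-SVP in the gas phase.

The blind forecast of 27.0 kcal/mol for the barrier in electronic energy above the separated molecules at ωB97M-V/def2-TZVP//B3LYP-D3(BJ)/def2-SVP in the gas phase was 3.4 kcal/mol too high.

Next in line comes a 25.7 kcal/mol barrier in electronic energy with zero-point energy above the separated molecules at ωB97M-V/def2-TZVP//B3LYP-D3(BJ)/def2-SVP in the gas phase. After that stands a 24.8 kcal/mol barrier in enthalpy above the separated molecules at ωB97M-V/def2-TZVP//B3LYP-D3(BJ)/def2-SVP in the gas phase.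

The free energy of activation is the gap in Gibbs free energy between the transition state and the reactants, the quantity that enters the rate constant.

The first version of it is a 39.1 kcal/mol barrier in free energy (harmonic, 1 atm) above the separated molecules at ωB97M-V/def2-TZVP//B3LYP-D3(BJ)/def2-SVP in the gas phase. Treating the low modes separately gives a 40.5 kcal/mol barrier in free energy (low modes after Grimme, 1 atm) above the separated molecules at ωB97M-V/def2-TZVP//B3LYP-D3(BJ)/def2-SVP in the gas phase. Changing the standard state on the harmonic treatment gives a 37.2 kcal/mol barrier in free energy (harmonic, 1 M) above the separated molecules at ωB97M-V/def2-TZVP//B3LYP-D3(BJ)/def2-SVP in the gas phase. The same change on the low-mode treatment gives a 38.6 kcal/mol barrier in free energy (low modes after Grimme, 1 M) above the separated molecules at ωB97M-V/def2-TZVP//B3LYP-D3(BJ)/def2-SVP in the gas phase.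

Now for where the step leads. The path ends with a reaction energy that comes to -27.0 kcal/mol in electronic energy between the minima at the two ends of the path at ωB97M-V/def2-TZVP//B3LYP-D3(BJ)/def2-SVP in the gas phase. The geometry method has a reaction energy that comes to -24.0 kcal/mol in electronic energy between the minima at the two ends of the path at B3LYP-D3(BJ)/def2-SVP in the gas phase. The step also carries a reaction energy that comes to -32.5 kcal/mol in electronic energy between the separate, relaxed molecules of the two sides at ωB97M-V/def2-TZVP//B3LYP-D3(BJ)/def2-SVP in the gas phase.

The blind forecast of -21.0 kcal/mol for the reaction energy in electronic energy between the separate, relaxed molecules of the two sides at ωB97M-V/def2-TZVP//B3LYP-D3(BJ)/def2-SVP in the gas phase was 11.5 kcal/mol too high.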